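The five-membered ring of `CC(C)C[C:5]1=[CH:2][C:4](=[O:6])[C:10](=[O:3])[O:8]1` holds two adjacent carbonyl groups: C4 carries O6, C10 carries O3, and C4 is bonded to C10. C10 is also bonded to the ring oxygen O8, and O8 is bonded on its other side to C5. C5 bears an isobutyl chain through the chain's methylene carbon and is double-bonded to C2. C2 carries one hydrogen and is bonded to C4. The reaction as drawn is `CC(C)C[C:5]1=[CH:2][C:4](=[O:6])[C:10](=[O:3])[O:8]1>>CC(C)C[C:5]([CH:2]=[C:4]=[O:6])=[O:8].[C-:10]#[O+:3]`. As drawn, from left to right, this step is a loss of carbon monoxide from a furan-2,3-dione to an alpha-oxoketene.

Two bonds break, O8-C10 and C10-C4, and C10 is the atom common to both. C10 departs with O3 as `[C-:10]#[O+:3]`, and C10-O3 rises to a triple bond. The ring is gone in the open-chain product `CC(C)C[C:5](=[O:8])[CH:2]=[C:4]=[O:6]`. There, O8-C5 rises to a double bond, and C5 is a ketone carbon. C2-C5 drops to a single bond. C4-C2 rises to a double bond, and C4 then has two double bonds, one to C2 and one to O6.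

Barriers are heights above the reactant at its lowest located minimum; barriers are told in electronic energy, at B3LYP-D3(BJ)/def2-SVP; no structure was relaxed in a solvent model: each such model acts on the gas-phase geometries as they are. This step has a barrier of 31.0 kcal/mol in a conductor-like polarizable continuum model of acetonitrile and one of 32.3 kcal/mol in the SMD (solvation model based on density) continuum model of acetonitrile; that makes a shift of +1.3 kcal/mol. Among the steps counted for the class, 368 in all, the median shift of the barrier is +1.2 kcal/mol; eight of ten lie between +0.9 kcal/mol and +1.5 kcal/mol; this step is one of the counted; it lies within that span. When a further step of the class is taken up, the estimate of the barrier in the SMD model of acetonitrile is the value in the conductor-like model of acetonitrile plus 1.2 kcal/mol, plus or minus 0.3 kcal/mol, the span's greatest distance from the median; that margin is on the change of model alone. Taking this step as the case, 31.0 kcal/mol plus 1.2 kcal/mol is 32.2 kcal/mol; the calculation in the SMD model of acetonitrile gives 32.3 kcal/mol; the gap, 0.1 kcal/mol, lies inside the margin; had nothing been added, 1.3 kcal/mol would lie between the two.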